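How high is the barrier of the step `CC(=O)O[C:7]1=[CH:3][C@H:6](C)[S:8](=O)(=O)[CH2:1]1>>CC(=O)O[C:7](/[CH:3]=[CH:6]\C)=[CH2:1].O=[S:8]=O`, and how do the bonds to sulfur look at its saddle point?

The forecaster reasoned that this five-membered ring would give up its sulfur atom with both oxygens in one motion. The step drawn here, read from left to right, is a cheletropic loss of sulfur dioxide from a 3-sulfolene to a diene.

The drawn ring runs S8, C1, C7, C3, C6 and back to S8. C7 carries the ester oxygen and a double bond to C3, C6 carries a methyl group, and C1 is a methylene end. C6-S8 and C1-S8 break, C6-C3 and C7-C1 rise to double bonds, and C3-C7 drops to a single bond.

The forecaster reasoned that the barrier would be paid largely by stretching the two carbon-sulfur bonds, since no new bond would form to repay that cost. The ester oxygen on C7 and the methyl group should each lower the barrier a little, but the forecaster judged the cost of cleaving two bonds to sulfur to be the greater term. The forecaster argued that the methyl group would stabilise the electron deficiency or radical character developing at C6. C6-S8 should then be the longer of the two breaking bonds, and C1-S8 should lag on its unsubstituted methylene end. Both distances should stretch well past an ordinary carbon-sulfur single bond. The forecaster expected a central transition state because the reaction should be roughly thermoneutral in electronic energy.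

Turning to the calculation, the level is B3LYP-D3(BJ)/def2-SVP in the gas phase and the energies are given in electronic energy, unless something else is named; a barrier is counted from the minimum at the reactant end of the path. The overall step comes to a 1.2 kcal/mol reaction energy in electronic energy between the minima at the two ends of the path at B3LYP-D3(BJ)/def2-SVP in the gas phase. For the climb itself the calculation gives a 22.8 kcal/mol barrier in electronic energy above the minimum at the reactant end of the path at B3LYP-D3(BJ)/def2-SVP in the gas phase. The blind forecast of 33.0 kcal/mol for the barrier in electronic energy above the minimum at the reactant end of the path at B3LYP-D3(BJ)/def2-SVP in the gas phase lies 10.2 kcal/mol over the calculated value.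

Next come the two bonds to sulfur. The optimised ring has a C6-S8 distance of 1.86 Å at the reactant end of the path and a C1-S8 distance of 1.84 Å. On the methyl side the computed distance then stands at a C6-S8 distance of 2.45 Å at the transition state. The forecast of 2.48 Å for C6-S8 is 0.03 Å longer than the calculated value and counts as a hit. On the methylene side the optimised structure has a C1-S8 distance of 2.26 Å. The forecast of 2.30 Å for C1-S8 is 0.04 Å longer than the calculated value and counts as a hit. C6-S8 at the transition state, 2.45 Å, is longer than C1-S8, 2.26 Å.

How far have the bonds come by this point? Charges are IAO charges and bond orders are Wiberg bond orders in the IAO basis. The sulfur atom carries 1.90 e on S8 at the reactant end of the path, set against 1.48 e on S8 at the transition state. For the two bonds to sulfur the calculation reports a bond order of 0.27 for C6-S8 and a bond order of 0.38 for C1-S8. Within the carbon chain the three remaining bonds stand at a bond order of 1.40 for C6-C3, a bond order of 1.32 for C7-C1 and a bond order of 1.44 for C3-C7. C6-S8 has made 63% of its change in bond order, and C1-S8 has made 52% of its change in bond order. The pair comes with a synchronicity of 0.90 at the transition state. On average the two breaking bonds stand at 57% of their change in bond order at the transition state. On the position along the path, the blind forecast that the transition state would be central holds: the transition state is central. With the geometries unchanged, a better level, ωB97M-V/def2-TZVP, gives this step a barrier of 37.3 kcal/mol and a reaction energy of +14.7 kcal/mol.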